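`C/[N+:7]([CH2-:5])=[CH:4]/C#N.C1CC1[CH:1]=[CH2:9]`

A cyano group sits on C4 and a cyclopropyl group on C1 in the step as drawn, `C/[N+:7]([CH2-:5])=[CH:4]/C#N.C1CC1[CH:1]=[CH2:9]>>C[N:7]1[CH2:5][CH2:9][C@H:1](C2CC2)[C@@H:4]1C#N`. The step drawn here, read from left to right, is a 1,3-dipolar cycloaddition of an azomethine ylide to an alkene.

The left side holds two molecules. One is the ylide `[CH2-:5]/[N+:7](C)=[CH:4]\C#N`, a chain of C4, N7 and C5. N7 carries a methyl group and a formal positive charge, and C5 is a methylene end with a formal negative charge. C4 is a carbon with one hydrogen beside its cyano group, and it is joined to N7 by a double bond. The other molecule is the alkene `[CH2:9]=[CH:1]C1CC1`, a cyclopropane ring with a vinyl group on it. The ring hangs on C1, the inner carbon of the double bond C1-C9, and C9 is the methylene end.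

The right side holds one molecule, `C[N:7]1[CH2:5][CH2:9][C@H:1](C2CC2)[C@@H:4]1C#N`, a saturated ring of five atoms with nitrogen as its one heteroatom. Two bonds form: C4-C1 joins the cyano-bearing carbon to the cyclopropyl-bearing carbon, and C5-C9 joins the two methylene ends. C1-C9 drops to a single bond. The double bond at N7 is gone from the product, and so are both formal charges. The cyano and cyclopropyl groups now stand on neighbouring ring carbons. C1 and C4 are stereocentres in the product, each drawn with a defined configuration.

Geometries, harmonic frequencies and energies are all computed at B3LYP-D3(BJ)/def2-SVP in the gas phase; both reaction energies are differences between the separate, relaxed molecules of the two sides, product side less reactant side; throughout this class two molecules become one; free energies are for ideal gases at 298.15 K, each species at 1 atm. For this step the calculation gives a reaction energy of -57.3 kcal/mol in electronic energy and of -38.4 kcal/mol in free energy: its correction is +18.9 kcal/mol. Two molecules end as one, so free motion has turned into vibration: the entropy term alone comes to +15.0 kcal/mol; beside the entropy term stands +3.9 kcal/mol of zero-point energy and thermal enthalpy. Leaving the class aside and counting all 22,021 computed steps in which two molecules become one, none larger than 28 non-hydrogen atoms, around a median of +18.1 kcal/mol, four in five of the corrections lie from +16.1 kcal/mol to +19.7 kcal/mol; for a step whose class is not counted, that gives: electronic reaction energy plus 18.1 kcal/mol, margin 2.0 kcal/mol. That count is mostly of cycloadditions, though, and a whole class of any kind can lie outside its margin, often at about 15 kcal/mol. In this one class 449 steps are counted: median correction +18.7 kcal/mol, four fifths of them between +17.6 kcal/mol and +19.7 kcal/mol; this step lies inside that range. With the class known, add 18.7 kcal/mol to a further step's electronic reaction energy to get the one in free energy, with a margin of 1.1 kcal/mol, as far as that range reaches from the median; a margin here is on the correction alone, not on the reaction energy's own accuracy. On this step, by the count of molecules alone, -57.3 kcal/mol plus 18.1 kcal/mol gives -39.2 kcal/mol, 0.8 kcal/mol from the computed -38.4 kcal/mol: inside the count's margin of 2.0 kcal/mol. By the class's median, -57.3 kcal/mol plus 18.7 kcal/mol, the estimate for this step is -38.6 kcal/mol: a gap of 0.2 kcal/mol to the computed -38.4 kcal/mol, inside the class's margin of 1.1 kcal/mol; of the two the class's rule lands nearer.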